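`CC[C:3](=[O:1])/[CH:8]=[C:9](/C)[O:5][C:6](=O)C(F)(F)F>>CC/[C:3]([O:1][C:6](=O)C(F)(F)F)=[CH:8]/[C:9](C)=[O:5]`

`CC[C:3](=[O:1])/[CH:8]=[C:9](/C)[O:5][C:6](=O)c1ccccn1>>CC/[C:3]([O:1][C:6](=O)c1ccccn1)=[CH:8]/[C:9](C)=[O:5]`

The two reactions drawn here belong to one class: read from left to right, each is a 1,5-shift of an acyl group between the two oxygens of an enol ester of a 1,3-dicarbonyl compound.

The single change between the two structures is the group on C6: the trifluoromethyl member carries a trifluoromethyl group there, the 2-pyridyl member a 2-pyridyl group. The 2-pyridyl group is a ring of six atoms, five carbons and one nitrogen, attached through the carbon next to the nitrogen. All else is common to both reactants: the ketone carbon C3 bears an ethyl group and the carbonyl oxygen O1; C8, with one hydrogen, is joined to C3 and double-bonded to C9; C9 bears a methyl group and the ester oxygen O5, which links it to the acyl carbon C6. In both reactions a new bond O1-C6 forms and the bond O5-C6 breaks. Along the chain, O1-C3 drops to a single bond, C3-C8 rises to a double bond, C8-C9 drops to a single bond and C9-O5 rises to a double bond. The changed group sits directly on C6, the atom that gains one bond and loses another; its own bond to C6 is drawn alike on both sides. Each product is an isomer of its reactant: C3 bears the ethyl group and the ester oxygen O1, C3 and C8 are double-bonded, and C9 is a ketone carbon with its methyl group and the carbonyl oxygen O5.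

The energies at both levels rest on the geometries optimised at B3LYP-D3(BJ)/def2-SVP; both members' barriers are counted from the reactant at its lowest located minimum; every barrier below is an electronic energy in the gas phase; two barriers that lie 1.0 kcal/mol or less apart count as too close to call.

The barriers at M06-2X/def2-TZVP are 10.6 kcal/mol for the trifluoromethyl member and 16.8 kcal/mol for the 2-pyridyl member: the trifluoromethyl member has the lower barrier, by 6.2 kcal/mol.

At ωB97M-V/def2-TZVP the calculation gives 9.1 kcal/mol for the trifluoromethyl member and 14.0 kcal/mol for the 2-pyridyl member: the trifluoromethyl member has the lower barrier, by 4.9 kcal/mol.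

Set against M06-2X/def2-TZVP, ωB97M-V/def2-TZVP moves the trifluoromethyl member's barrier by -1.5 kcal/mol and the 2-pyridyl member's by -2.8 kcal/mol: the gap (the 2-pyridyl member's barrier less the trifluoromethyl member's) goes from +6.2 kcal/mol to +4.9 kcal/mol and so moves by 1.3 kcal/mol.

For the 311 pairs counted in this class, which 235 reactions make up, barriers move by 2.3 kcal/mol in the median, gaps by 0.2 kcal/mol, each taken without its sign; in eight of ten pairs the gap moves by 0.4 kcal/mol at most; where the gap is called at M06-2X/def2-TZVP, in 170 pairs, the order holds at ωB97M-V/def2-TZVP in 158, turns in none and is too close to call in 12; this pair is among those counted.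

Where a further pair of the class comes in, the estimate of the gap at ωB97M-V/def2-TZVP is the gap at M06-2X/def2-TZVP, to within 0.4 kcal/mol in eight cases of ten; the barriers themselves move at least twice as far: 2.3 kcal/mol in the median against 0.2 kcal/mol; the 0.4 kcal/mol comes from the spread of the gaps' moves and says nothing of the error of either level.

For this pair the gap's move is 1.3 kcal/mol: beyond the 0.4 kcal/mol that covers eight cases of ten; the order of the two holds, with the trifluoromethyl member the lower at M06-2X/def2-TZVP as at ωB97M-V/def2-TZVP.

How often such an estimate holds was counted on some computed cases of the class; for further cases it may hold less often.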